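Look first at what sits on the reacting atoms. In `CC/[CH:9]=[N+:5](/C)[O-:7]` the carbon C9 bears an ethyl group, N5 bears a methyl group and a formal positive charge, and O7 carries the negative charge. In `C[C:2]([N+](=O)[O-])=[CH2:1]` C1 is a plain methylene end, while C2 bears both a methyl group and the nitro group. What must happen? C9-C1 forms and O7-C2 forms, so a ring closes, and you get `CC[C@H:9]1[N:5](C)[O:7][C@:2](C)([N+](=O)[O-])[CH2:1]1`. In that product C2 is bonded to four atoms other than hydrogen, one of them the ring oxygen.

How would you guess the energies from the drawing alone? A forecaster reasoned that two new sigma bonds replace two pi bonds, so the reaction energy should be strongly negative. It thought that the fully substituted C2 would take a little away from that release. For the barrier, the forecaster argued that the nitro group makes the alkene electron poor and that this should suit the nitrone. It expected the endo arrangement to add a small cost.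

Now you need a convention before any energy: energies are given in electronic energy at ωB97M-V/def2-TZVP//B3LYP-D3(BJ)/def2-SVP in the gas phase, unless something else is named, and a barrier is counted from the separated molecules. The saddle point, whose reacting atoms form a ring of five, comes out with an 8.4 kcal/mol barrier in electronic energy above the separated molecules at ωB97M-V/def2-TZVP//B3LYP-D3(BJ)/def2-SVP in the gas phase. Set against that, the blind forecast of 12.0 kcal/mol for the barrier in electronic energy above the separated molecules at ωB97M-V/def2-TZVP//B3LYP-D3(BJ)/def2-SVP in the gas phase lies 3.6 kcal/mol over the calculated value. And the other end of the path? The blind forecast of -33.0 kcal/mol for the reaction energy in electronic energy between the separate, relaxed molecules of the two sides at ωB97M-V/def2-TZVP//B3LYP-D3(BJ)/def2-SVP in the gas phase lies 5.1 kcal/mol over the calculated value.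

Is that the only number you can call the barrier? Change the kind of energy. With zero-point energy, going from electronic energy to electronic energy with zero-point energy at B3LYP-D3(BJ)/def2-SVP in the gas phase raises the barrier, counted from the separated molecules, by 1.3 kcal/mol. For the enthalpy, going from electronic energy to enthalpy at B3LYP-D3(BJ)/def2-SVP in the gas phase moves the barrier, counted from the separated molecules, by 0.8 kcal/mol, which counts as about the same. The free energy of activation is the free energy of the transition state minus that of the chosen starting point, thermal and entropy terms included. With the low modes treated after Grimme, the calculation yields a 23.3 kcal/mol barrier in free energy (low modes after Grimme, 1 atm) above the separated molecules at ωB97M-V/def2-TZVP//B3LYP-D3(BJ)/def2-SVP in the gas phase. Move the standard state and you have a 21.5 kcal/mol barrier in free energy (low modes after Grimme, 1 M) above the separated molecules at ωB97M-V/def2-TZVP//B3LYP-D3(BJ)/def2-SVP in the gas phase.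

From where do you count? The two partners can form a complex, and from there the same saddle point stands as a 16.4 kcal/mol barrier in electronic energy above the complex of the two partners at ωB97M-V/def2-TZVP//B3LYP-D3(BJ)/def2-SVP in the gas phase.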